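How far has the one new bond come at the transition state of `Fc1c(F)c(F)c([C:1]#[N+:5][N-:7][C:6](C(F)(F)F)=[CH2:3])c(F)c1F>>Fc1c(F)c(F)c([C:1]2=[N:5][N:7]=[C:6](C(F)(F)F)[CH2:3]2)c(F)c1F`?

As drawn, from left to right, this step is a 1,5-electrocyclisation of an N-vinyl nitrile imine.

Start with what the drawing demands. The left side is an open chain. C1 carries the pentafluorophenyl ring and is drawn with a triple bond to N5, which bears a positive formal charge. N5 is joined to N7, which bears a negative formal charge. N7 is joined to C6, and C6 carries the trifluoromethyl group and a double bond to the methylene carbon C3. The right side is neutral and holds a five-membered ring.

The two ends of the chain, C1 and C3, have to meet: C1-C3 forms, and nothing is drawn as breaking. The other bonds have to shift with it. C6-C3 drops to a single bond, N7-C6 rises to a double bond, and C1-N5 is drawn triple on the left and double on the right. N7-N5 is drawn single on both sides, and its computed bond order deserves a look.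

What has to be known at the saddle point? By bond order is meant the Wiberg bond order in the IAO basis, by charge the IAO charge, at B3LYP-D3(BJ)/def2-SVP. The saddle point is a true one, with a single imaginary frequency of 447i cm-1. How long is the new bond there? The optimised structure has a C1-C3 distance of 2.36 Å at the transition state, and the closed ring has a C1-C3 distance of 1.51 Å at the product end of the path. What does the bond order say? The calculation finds C1-C3 with a bond order of 0.34 at the transition state, and C1-C3 has covered 27% of the way to its product bond order.

What do the bonds along the chain carry at that point? Computed values are C1-N5 with a bond order of 1.95 and C6-C3 with a bond order of 1.52. Then come N7-C6 with a bond order of 1.33 and N7-N5 with a bond order of 1.37.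

Do the two carbons that meet take on charge on the way? The calculation starts from C1 with a charge of 0.00 e at the reactant end of the path and C3 with a charge of -0.33 e. At the saddle point it has C1 with a charge of 0.05 e at the transition state and C3 with a charge of -0.34 e.

Where between reactant and product does this structure lie? The transition state is early, and along the path the bonds change in one stage.

How high is the climb? Energies are given in electronic energy at ωB97M-V/def2-TZVP//B3LYP-D3(BJ)/def2-SVP in the gas phase and a barrier is counted from the reactant at its lowest located minimum, unless something else is named. Does the answer hang on the method? In the calculation, the barrier in electronic energy above the reactant at its lowest located minimum in the gas phase, always with the saddle point and the minima on both sides as optimised at B3LYP-D3(BJ)/def2-SVP, comes to 19.9 kcal/mol at B3LYP-D3(BJ)/def2-SVP, 16.4 kcal/mol at B3LYP-D3(BJ)/6-31G(d), 18.6 kcal/mol at M06-2X/6-31G(d), 17.7 kcal/mol at ωB97X-D/def2-TZVP and 14.8 kcal/mol at ωB97M-V/def2-TZVP.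

A sceptic also asks about the surrounding medium. The barrier, counted from the reactant at its lowest located minimum, falls by 1.5 kcal/mol on the way from the gas phase into the SMD (solvation model based on density) continuum model of acetonitrile, at B3LYP-D3(BJ)/def2-SVP, in electronic energy. For the second continuum, the barrier, counted from the reactant at its lowest located minimum, moves by 0.1 kcal/mol on the way from the gas phase into the SMD (solvation model based on density) continuum model of toluene, at B3LYP-D3(BJ)/def2-SVP, in electronic energy: the two values count as about the same.

Where does the step end? The ring closure comes out with a -47.5 kcal/mol reaction energy at ωB97M-V/def2-TZVP//B3LYP-D3(BJ)/def2-SVP in the gas phase, in electronic energy, between the reactant and the product, each at its lowest located minimum.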